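The bonds to be broken and made all lie among the labelled atoms of `C[c:8]1[n:7][n:5][n:3](-c2cccc(-c3ccc(F)cc3)c2)[n:6]1>>C[C:8]#[N+:6][N-:3]c1cccc(-c2ccc(F)cc2)c1.[N:7]#[N:5]`. The step drawn here, read from left to right, is a loss of dinitrogen from a 2,5-disubstituted tetrazole to a nitrile imine. The reactant `C[c:8]1[n:7][n:5][n:3](-c2cccc(-c3ccc(F)cc3)c2)[n:6]1` is built on a five-membered ring of one carbon and four nitrogen atoms, running C8, N7, N5, N3, N6 and back to C8. Its two substituents stand on ring atoms separated by N6: C8 bears a methyl group, and N3 bears a phenyl ring that carries a para-fluorophenyl group meta to N3. The drawing puts no formal charge on any atom of this molecule. Within the ring, N7 is bonded to C8 and N5, and N5 is bonded to N7 and N3. Two ring bonds have to break, C8-N7 and N3-N5. These two breaks divide the ring into two fragments: N5 and N7 depart as one unit, while C8, N6 and N3 remain joined as a chain of three atoms, with N6 in the middle. The drawn reaction joins no pair of atoms that are unbonded in the reactant; what is new lies in the bonds that remain. In the dinitrogen molecule `[N:7]#[N:5]`, N5-N7 is a triple bond. In the nitrile imine `C[C:8]#[N+:6][N-:3]c1cccc(-c2ccc(F)cc2)c1`, C8-N6 is a triple bond, N6 carries a formal positive charge and N3 a formal negative charge. The methyl group and the two linked aryl rings stand unaltered on the right-hand side, and neither takes part in any bond change. Gas phase, electronic energies, barriers from the reactant at its lowest located minimum; the geometries come from B3LYP-D3(BJ)/def2-SVP. Between M06-2X/def2-TZVP and ωB97M-V/def2-TZVP this step's barrier moves by +1.3 kcal/mol: from 45.3 kcal/mol to 46.6 kcal/mol. Of its class 125 steps are computed alike: for them that move has a median of +1.2 kcal/mol, and eight of ten lie between +0.7 kcal/mol and +1.9 kcal/mol: this step lies inside that span. Add the class's median to a barrier at M06-2X/def2-TZVP: in eight of ten or more of these steps the sum lay within 0.7 kcal/mol of the barrier at ωB97M-V/def2-TZVP; on a next step of the class allow for as much. Held against this step: the sum, 46.5 kcal/mol, lies 0.1 kcal/mol from the barrier at ωB97M-V/def2-TZVP, 46.6 kcal/mol: inside the allowance.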